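`CCC(=O)C[CH2:6][C:8](C)(C)[Se@@:9](C)=[O:7]>>CCC(=O)C[CH:6]=[C:8](C)C.C[Se:9][OH:7]`

`C[Se@@:9](=[O:7])[C:8](C)(C)[CH2:6]CC(F)F>>C[Se:9][OH:7].C[C:8](C)=[CH:6]CC(F)F`

As drawn, from left to right, either reaction is a selenoxide syn elimination.

Both molecules share one reacting core: a selenium atom, Se9, bears a methyl group and the oxygen O7 and is joined to the carbon C8. C8 also carries two methyl groups and the methylene carbon C6, and C6 holds the hydrogen H6. In the propanoyl member and in the difluoromethyl member, the same bonds change: H6-O7 forms, while H6-C6 and C8-Se9 break. C6-C8 rises to a double bond, and Se9-O7 drops to a single bond. The one group that is changed lies in the chain beyond C6. C6 is bonded to another methylene carbon, and this carbon bears a propanoyl group in the propanoyl member and a difluoromethyl group in the difluoromethyl member. The group therefore stands on no reacting atom; its attached carbon lies two bonds from C6 and is separated from it by that methylene. Each reaction gives two products. One is an alkene with two methyl groups on C8 and the chain on C6, which still ends in the propanoyl group or the difluoromethyl group. The other is the same small selenium compound in both cases, in which Se9 holds its methyl group and O7, and O7 holds the former H6.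

Two barriers that lie 1.0 kcal/mol or less apart count as too close to call; no structure is optimised anew for the other kind of energy: geometries and harmonic frequencies are those of B3LYP-D3(BJ)/def2-SVP; the two barriers have the same kind of zero: the reactant at its lowest located minimum; the level and the medium stay the same throughout: B3LYP-D3(BJ)/def2-SVP, in the gas phase; a free energy here means 298.15 K and an ideal gas at 1 atm for every molecule.

The barriers in electronic energy are 18.6 kcal/mol for the propanoyl member and 17.1 kcal/mol for the difluoromethyl member: the difluoromethyl member has the lower barrier, by 1.5 kcal/mol.

The propanoyl member's barrier stands at 12.1 kcal/mol and the difluoromethyl member's at 12.4 kcal/mol in free energy; with 0.3 kcal/mol between the two, the barriers are too close to call.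

Going from electronic energy to free energy, the barrier of the propanoyl member moves by -6.5 kcal/mol, that of the difluoromethyl member by -4.7 kcal/mol; with its sign, as the difluoromethyl member's barrier less the propanoyl member's, the gap reads -1.5 kcal/mol and then +0.3 kcal/mol: a move of 1.8 kcal/mol.

Taking the counted pairs of the class together, 76 pairs of 74 reactions, by size, the median move is 3.9 kcal/mol for a barrier and 0.4 kcal/mol for a gap, and eight gaps of ten move by 0.9 kcal/mol or less; of the 50 pairs with a called gap in electronic energy the order is the same in free energy for 40, the other way round for 1 and too close to call for 9; this pair is among those counted.

As for a further pair of this class, take the gap in electronic energy as the estimate of the gap in free energy, usually to within 0.9 kcal/mol; against a gap's 0.4 kcal/mol, a barrier's own median move is 3.9 kcal/mol: twice as much or more; how true the harmonic treatment is lies outside these numbers.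

For this pair the gap's move is 1.8 kcal/mol: beyond the 0.9 kcal/mol that covers eight cases of ten; the difluoromethyl member has the lower barrier in electronic energy; in free energy the two are too close to call.

How often such an estimate holds was counted on some computed cases of the class; for further cases it may hold less often.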